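I start with what is drawn. The first molecule is `CS[CH:7]=[C:1]=O`. C7 bears a methylthio group and one hydrogen. C7 is double-bonded to C1, and C1 is double-bonded to oxygen. The second molecule is `C1C[CH:3]=[CH:9]O1`, a five-membered ring with one oxygen in it. C9 sits next to that ring oxygen. C3 sits next to a ring methylene group. C9 and C3 share the ring's double bond.

Now the product, `CS[C@@H:7]1[C:1](=O)[C@H:9]2OCC[C@@H:3]12`. C7 is joined to C3, and C1 is joined to C9. Two bonds form: C7-C3 forms and C1-C9 forms. C7-C1 drops to a single bond. C9-C3 drops to a single bond. C1 keeps its oxygen as a carbonyl group. C7, C1, C9 and C3 now make up a four-membered ring in the product, fused to the five-membered ring along the bond shared by both. The sulfur group stays on C7, next to the carbonyl carbon.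

That settles the bookkeeping. What is open is the energy. How high is the barrier for this step? How much energy does closing the new ring release? And how does each number depend on the level chosen?

I need a convention before any energy: barriers are counted from the separated molecules; unless something else is named they are given in electronic energy, in the gas phase, at B3LYP-D3(BJ)/def2-SVP. The saddle point and the minima on both sides were optimised there, and the other levels are single points on those structures.

I take the geometry's own level as my reference. For the step, the calculation finds a barrier in electronic energy above the separated molecules at B3LYP-D3(BJ)/def2-SVP in the gas phase that comes to 17.8 kcal/mol. Beside it stands a -24.9 kcal/mol reaction energy in electronic energy between the separate, relaxed molecules of the two sides at B3LYP-D3(BJ)/def2-SVP in the gas phase.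

Next I keep the same family of level and change the basis set. Here the computed result is a barrier in electronic energy above the separated molecules at B3LYP-D3(BJ)/6-31G(d)//B3LYP-D3(BJ)/def2-SVP in the gas phase that comes to 16.5 kcal/mol. As for the shift, going from B3LYP-D3(BJ)/def2-SVP to B3LYP-D3(BJ)/6-31G(d)//B3LYP-D3(BJ)/def2-SVP, in electronic energy in the gas phase, lowers the barrier, counted from the separated molecules, by 1.3 kcal/mol. The two sides are separated by a -26.4 kcal/mol reaction energy in electronic energy between the separate, relaxed molecules of the two sides at B3LYP-D3(BJ)/6-31G(d)//B3LYP-D3(BJ)/def2-SVP in the gas phase.

Then the remaining level. The single points yield a barrier in electronic energy above the separated molecules at M06-2X/def2-TZVP//B3LYP-D3(BJ)/def2-SVP in the gas phase that comes to 24.9 kcal/mol. The ring closure comes with a -22.1 kcal/mol reaction energy in electronic energy between the separate, relaxed molecules of the two sides at M06-2X/def2-TZVP//B3LYP-D3(BJ)/def2-SVP in the gas phase. Against the reference, going from B3LYP-D3(BJ)/def2-SVP to M06-2X/def2-TZVP//B3LYP-D3(BJ)/def2-SVP, in electronic energy in the gas phase, raises the barrier, counted from the separated molecules, by 7.2 kcal/mol.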